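For the step `C[CH:8]=[CH2:1].N[C:7](=O)[CH2:4]C(=O)O>>C[CH:8]([C:7](N)=O)[CH2:1][CH2:4]C(=O)O`, which must make C8-C7 and C4-C1 and break C4-C7, what is the barrier, where does it stand among the steps of its class, and what does that say for a next step of the class? What is called its class here: steps of two public data sets, computed anew, whose bonds form, break and change in order between the same elements and in the same pattern as this one's. One reactant is propene. Its double bond joins C8, a carbon that carries the methyl group and one hydrogen, to C1, a methylene end with two hydrogens. The other reactant is the monoamide of malonic acid. Its central methylene carbon, C4, carries two hydrogens and stands between the carboxylic acid group and C7. That atom C7 is the carbonyl carbon of the primary amide group and bears the doubly bonded oxygen and the amino group. The single bond between these two atoms, C4-C7, is the bond that breaks. Its two ends add across the double bond of propene: C7 goes to C8, C4 goes to C1, and C8-C1 drops to a single bond. No atom carries a formal charge as drawn, and no hydrogen changes the atom it sits on. The methyl group and the carboxylic acid group stay as they are. At the saddle point the reacting atoms C8, C1, C4 and C7 form a ring of four atoms. The two molecules end as one open chain. In it the new bond C4-C1 links two methylene groups, and the new bond C8-C7 gives C8 the amide group beside its methyl group, its hydrogen and C1. Both barriers are electronic energies in the gas phase, counted from the separated molecules, on geometries from B3LYP-D3(BJ)/def2-SVP. The barrier of this step: 86.6 kcal/mol at B3LYP/def2-SVP; 78.0 kcal/mol at B3LYP-D3(BJ)/def2-SVP; the move, -8.6 kcal/mol. Its class, 189 steps computed alike, has a median of -7.1 kcal/mol for that change, with eight of ten from -8.6 kcal/mol to -5.6 kcal/mol: this step lies at the lower edge of that span. In eight of ten or more of these steps the class's median, added to the barrier at B3LYP/def2-SVP, gave the barrier at B3LYP-D3(BJ)/def2-SVP to within 1.5 kcal/mol: on a next step of the class computed alike allow for that much. This step's own sum, 79.5 kcal/mol, misses its barrier at B3LYP-D3(BJ)/def2-SVP by 1.5 kcal/mol: within the allowance; with nothing added the two barriers lie 8.6 kcal/mol apart; this step is one of the 189 steps counted.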